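`C[C@@H:9]1[N:1]=[N:6][CH2:3][CH:8]=[C:5]1Cl`

A methyl group sits on C9 and a chlorine atom on C5 in the reactant `C[C@@H:9]1[N:1]=[N:6][CH2:3][CH:8]=[C:5]1Cl`, while C3 is a methylene end. C9 is joined to N1 and C5, and C3 is joined to N6 and C8. The molecule is a six-membered ring with two adjacent nitrogen atoms. The step drawn here, read from left to right, is a retro-Diels-Alder loss of dinitrogen from a 3,6-dihydropyridazine to a diene. On the way to the diene and dinitrogen, C9-N1 and C3-N6 break, C9-C5 and C8-C3 rise to double bonds, C5-C8 drops to a single bond, and N6-N1 becomes the triple bond of dinitrogen.

From the structures one would expect an exothermic step, since dinitrogen should leave as a very stable small molecule and a conjugated diene should form. The forecaster reasoned that the extrusion should be facile with the azo group already in the ring. Breaking two carbon-nitrogen bonds would still cost energy before the nitrogen triple bond forms, and that cost should give the step its barrier. The methyl group on C9 was thought to assist the extrusion.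

Numbers now need a convention: unless something else is named, an energy here is an electronic energy at ωB97M-V/def2-TZVP on geometries from B3LYP-D3(BJ)/def2-SVP in the gas phase, and a barrier is counted from the reactant at its lowest located minimum. The path from the reactant to the saddle point has a barrier in electronic energy above the reactant at its lowest located minimum at ωB97M-V/def2-TZVP//B3LYP-D3(BJ)/def2-SVP in the gas phase that comes to 11.1 kcal/mol. The blind forecast of 24.0 kcal/mol for the barrier in electronic energy above the reactant at its lowest located minimum at ωB97M-V/def2-TZVP//B3LYP-D3(BJ)/def2-SVP in the gas phase came out 12.9 kcal/mol too high. For the overall change from the reactant to the two products, the calculation arrives at a reaction energy in electronic energy between the separate, relaxed molecules of the two sides at ωB97M-V/def2-TZVP//B3LYP-D3(BJ)/def2-SVP in the gas phase that comes to -38.3 kcal/mol. The blind forecast of -46.0 kcal/mol for the reaction energy in electronic energy between the separate, relaxed molecules of the two sides at ωB97M-V/def2-TZVP//B3LYP-D3(BJ)/def2-SVP in the gas phase came out 7.7 kcal/mol too low.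

Several correct numbers belong to this one saddle point, and each kind of energy gives its own. Adding the vibrational ground state brings a barrier in electronic energy with zero-point energy above the reactant at its lowest located minimum at ωB97M-V/def2-TZVP//B3LYP-D3(BJ)/def2-SVP in the gas phase that comes to 9.1 kcal/mol. Going from electronic energy to electronic energy with zero-point energy at B3LYP-D3(BJ)/def2-SVP in the gas phase lowers the barrier, counted from the reactant at its lowest located minimum, by 2.0 kcal/mol. The enthalpy of activation is the enthalpy of the transition state minus the enthalpy of the reactant. For this step the calculation places it as a barrier in enthalpy above the reactant at its lowest located minimum at ωB97M-V/def2-TZVP//B3LYP-D3(BJ)/def2-SVP in the gas phase that comes to 9.3 kcal/mol. Passing to free energy brings a barrier in free energy (harmonic, 1 atm) above the reactant at its lowest located minimum at ωB97M-V/def2-TZVP//B3LYP-D3(BJ)/def2-SVP in the gas phase that comes to 9.3 kcal/mol. A separate treatment of the low modes gives a barrier in free energy (low modes after Grimme, 1 atm) above the reactant at its lowest located minimum at ωB97M-V/def2-TZVP//B3LYP-D3(BJ)/def2-SVP in the gas phase that comes to 9.0 kcal/mol. The standard state comes next, with a barrier in free energy (harmonic, 1 M) above the reactant at its lowest located minimum at ωB97M-V/def2-TZVP//B3LYP-D3(BJ)/def2-SVP in the gas phase that comes to 9.3 kcal/mol in the harmonic treatment. The treatment of the low modes then gives a barrier in free energy (low modes after Grimme, 1 M) above the reactant at its lowest located minimum at ωB97M-V/def2-TZVP//B3LYP-D3(BJ)/def2-SVP in the gas phase that comes to 9.0 kcal/mol. Going from electronic energy to free energy (low modes after Grimme, 1 M) at B3LYP-D3(BJ)/def2-SVP in the gas phase lowers the barrier, counted from the reactant at its lowest located minimum, by 2.1 kcal/mol.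

The structures can also stay fixed while the method of the energy changes, and with the saddle point and the minima on both sides kept as optimised at B3LYP-D3(BJ)/def2-SVP, the barrier in electronic energy above the reactant at its lowest located minimum in the gas phase comes to 8.3 kcal/mol at B3LYP-D3(BJ)/def2-SVP, 7.8 kcal/mol at B3LYP/6-31G(d), 10.1 kcal/mol at M06-2X/6-311+G(d,p), 13.8 kcal/mol at ωB97X-D/def2-SVP and 11.1 kcal/mol at ωB97M-V/def2-TZVP. Taking the other methods one at a time, set against B3LYP-D3(BJ)/def2-SVP, B3LYP/6-31G(d)//B3LYP-D3(BJ)/def2-SVP moves the barrier, counted from the reactant at its lowest located minimum, by 0.5 kcal/mol, which counts as about the same, both in electronic energy in the gas phase. Next, set against B3LYP-D3(BJ)/def2-SVP, M06-2X/6-311+G(d,p)//B3LYP-D3(BJ)/def2-SVP raises the barrier, counted from the reactant at its lowest located minimum, by 1.8 kcal/mol, both in electronic energy in the gas phase. Finally, set against B3LYP-D3(BJ)/def2-SVP, ωB97X-D/def2-SVP//B3LYP-D3(BJ)/def2-SVP raises the barrier, counted from the reactant at its lowest located minimum, by 5.5 kcal/mol, both in electronic energy in the gas phase.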